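The groups beside the moving bond come first. Molecule A, `[c:8]1([CH3:5])[c:4]([cH:6]ccc1)-[c:2]1[c:1](ccc([cH:9]1)NCc1n(C)cnc1)[C:10]#N`, turns about C4-C2, the bond between two six-membered rings. Around C4-C2 of molecule A, C1 bears a cyano group, C9 bears a hydrogen, C8 bears a methyl group and C6 bears a hydrogen. Molecule B, `[cH:12]1[c:18]([c:16]([C:19]#N)ccc1)-[n:14]1[c:11]([CH3:13])c(n[n:17]1)C(=O)Nc1ccc2c(n1)cccc2`, turns about N14-C18, the bond from a nitrogen of a five-membered ring to a carbon of a six-membered ring. Next to the axis of molecule B, C16 bears a cyano group, C12 bears a hydrogen, C11 bears a methyl group and N17 is bare. The source of coordinates and energies is OrbMol v2, which is a neural network potential. Alike in both, the six-membered ring on one side of the axis holds the cyano group and a ring hydrogen, and the ring on the other side holds the methyl group. The partner of the methyl group differs: a ring carbon in molecule A, a ring nitrogen in molecule B. The axis differs as well, carbon to carbon in the first and nitrogen to carbon in the second. The step, each time, is the passage of two joined aromatic rings through a common plane.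

Which atoms meet at the top of the path in molecule A? At the transition state C8 of molecule A faces C9 and C6 faces C1. The twist of one ring against the other of molecule A is about 65° at the start, 0° at the saddle and about 60° at the end. On the edge where C8 of molecule A faces C9, the closest contact at the saddle point is H5···H9 at 1.89 Å. Where C6 of molecule A passes C1, H6···C10 closes to 2.04 Å at the saddle. The potential was trained to match ωB97M-V/def2-TZVPD.

Which atoms meet at the top of the path in molecule B? At the transition state C11 of molecule B faces C12 and N17 faces C16. At the transition state the twist about N14-C18 of molecule B comes to 0°; it is about 70° at the start and about 65° at the end. At the transition state, where C11 of molecule B meets C12, H13···H12 is down to 2.07 Å. Where N17 of molecule B passes C16, N17···C19 closes to 2.61 Å at the saddle point.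

Gas-phase electronic energy is meant, measured from the first minimum. The computation returns a 13.5 kcal/mol barrier for molecule A and a 6.8 kcal/mol barrier for molecule B. Each barrier comes from one starting conformer only. The end of molecule A lies at 0.0 kcal/mol against the start, which counts as level. Each molecule has a single located transition state here, and others may exist. The end minus the start of molecule B is 0.1 kcal/mol, too little to call one the lower.

How far apart do the two barriers stand? The barrier of molecule A is 6.7 kcal/mol higher than that of molecule B. At the start the angle C8-C4-C2 of molecule A is 121°, at the saddle point 126°, at the end 121°, and the angle N14-C18-C16 of molecule B moves from 120° through 121° at the transition state to 120°. Away from the axis, molecule A carries a five-membered ring, joined through a methylene group and an amine nitrogen to the ring with the cyano group, whereas molecule B carries an amide on its five-membered ring, leading to a fused pair of six-membered rings. These molecules differ in more than the groups beside the axis.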